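Two bonds carry this step, `C=C/[CH:2]=[C:3](Br)\[CH:9]=[CH:5]/[CH3:8]>>C=C[CH2:2]/[C:3](Br)=[CH:9]\[CH:5]=[CH2:8]`: H8-C2 has to form and H8-C8 has to break. As drawn, from left to right, this step is a [1,5]-sigmatropic hydrogen shift. H8 sits on the methyl end C8 and has to reach C2, at the far end of the five-carbon chain C2, C3, C9, C5, C8. The double bonds move along that chain. C3-C2 drops to a single bond, and C5-C9 drops to a single bond. C9-C3 rises to a double bond, and C8-C5 rises to a double bond. The bromine stays on C3, and the vinyl group stays on C2.

Now I fix the structures. The saddle point and the minima on both sides were optimised at B3LYP-D3(BJ)/def2-SVP in the gas phase. Every other level is a single point on those structures. I have three questions. How high is the barrier at each level? What is the reaction energy at each level? How far does each barrier lie from the value at the geometry's own level?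

Unless something else is named, an energy here is an electronic energy at B3LYP-D3(BJ)/def2-SVP in the gas phase and a barrier is counted from the reactant at its lowest located minimum. I start at home, where the calculation finds a barrier of 38.5 kcal/mol above the reactant at its lowest located minimum, in electronic energy at B3LYP-D3(BJ)/def2-SVP in the gas phase. Beside it stands a 5.0 kcal/mol reaction energy between the reactant and the product, each at its lowest located minimum, in electronic energy at B3LYP-D3(BJ)/def2-SVP in the gas phase.

I keep the basis set for the next single point. There the step has a barrier of 40.0 kcal/mol above the reactant at its lowest located minimum, in electronic energy at B3LYP/def2-SVP//B3LYP-D3(BJ)/def2-SVP in the gas phase. For the two ends I note a 5.0 kcal/mol reaction energy between the reactant and the product, each at its lowest located minimum, in electronic energy at B3LYP/def2-SVP//B3LYP-D3(BJ)/def2-SVP in the gas phase. Going from B3LYP-D3(BJ)/def2-SVP to B3LYP/def2-SVP//B3LYP-D3(BJ)/def2-SVP, in electronic energy in the gas phase, raises the barrier, counted from the reactant at its lowest located minimum, by 1.5 kcal/mol.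

Now I change functional and basis set at once. This single point yields a barrier of 41.9 kcal/mol above the reactant at its lowest located minimum, in electronic energy at M06-2X/6-31G(d)//B3LYP-D3(BJ)/def2-SVP in the gas phase. And the reaction energy? I write down a 5.1 kcal/mol reaction energy between the reactant and the product, each at its lowest located minimum, in electronic energy at M06-2X/6-31G(d)//B3LYP-D3(BJ)/def2-SVP in the gas phase. Going from B3LYP-D3(BJ)/def2-SVP to M06-2X/6-31G(d)//B3LYP-D3(BJ)/def2-SVP, in electronic energy in the gas phase, raises the barrier, counted from the reactant at its lowest located minimum, by 3.4 kcal/mol.

I hold that functional and change the basis set. The step now carries a barrier of 42.2 kcal/mol above the reactant at its lowest located minimum, in electronic energy at M06-2X/def2-TZVP//B3LYP-D3(BJ)/def2-SVP in the gas phase. Its two ends come with a 4.2 kcal/mol reaction energy between the reactant and the product, each at its lowest located minimum, in electronic energy at M06-2X/def2-TZVP//B3LYP-D3(BJ)/def2-SVP in the gas phase. Going from B3LYP-D3(BJ)/def2-SVP to M06-2X/def2-TZVP//B3LYP-D3(BJ)/def2-SVP, in electronic energy in the gas phase, raises the barrier, counted from the reactant at its lowest located minimum, by 3.7 kcal/mol.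

I keep this basis set for the remaining two levels and change the functional again. Here I get a barrier of 37.7 kcal/mol above the reactant at its lowest located minimum, in electronic energy at PBE0-D3(BJ)/def2-TZVP//B3LYP-D3(BJ)/def2-SVP in the gas phase. The ends of the step stand at a 4.9 kcal/mol reaction energy between the reactant and the product, each at its lowest located minimum, in electronic energy at PBE0-D3(BJ)/def2-TZVP//B3LYP-D3(BJ)/def2-SVP in the gas phase. Going from B3LYP-D3(BJ)/def2-SVP to PBE0-D3(BJ)/def2-TZVP//B3LYP-D3(BJ)/def2-SVP, in electronic energy in the gas phase, moves the barrier, counted from the reactant at its lowest located minimum, by 0.8 kcal/mol: the two values count as about the same.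

One level remains. What does it make of the saddle point? I note a barrier of 41.9 kcal/mol above the reactant at its lowest located minimum, in electronic energy at ωB97M-V/def2-TZVP//B3LYP-D3(BJ)/def2-SVP in the gas phase. For the ends I note a 3.7 kcal/mol reaction energy between the reactant and the product, each at its lowest located minimum, in electronic energy at ωB97M-V/def2-TZVP//B3LYP-D3(BJ)/def2-SVP in the gas phase. Going from B3LYP-D3(BJ)/def2-SVP to ωB97M-V/def2-TZVP//B3LYP-D3(BJ)/def2-SVP, in electronic energy in the gas phase, raises the barrier, counted from the reactant at its lowest located minimum, by 3.4 kcal/mol.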